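Here is the problem as it is set. We have the step `C#[C:2][C@@H:3](C)[C:7](N)=[O:4]>>C#[C:2][O:4]/[C:7](N)=[CH:3]/C`, and we want its barrier and the two lengths at the transition state, C2-O4 and C3-C2. On the convention: barriers are counted from the reactant as the data set optimised it on its own; unless something else is named they are given in electronic energy, in the gas phase, at B3LYP-D3/TZVP. The energies are the RGD1 data set's own, at B3LYP-D3/TZVP; the set assigned the saddle point to this reaction with a trained classifier and reports no path followed from it at a DFT level; bond orders and charges are ours, at B3LYP-D3(BJ)/def2-SVP on the data set's geometries.

Let us read the structures. In the reactant `C#[C:2][C@@H:3](C)[C:7](N)=[O:4]`, C3 carries a methyl group, the ethynyl group through C2, and the amide carbon C7. C7 holds the amino group and is doubly bonded to O4. In the product `C#[C:2][O:4]/[C:7](N)=[CH:3]/C`, C2 sits on O4. Between the two pictures C3-C2 breaks and C2-O4 forms. C3-C7 rises to a double bond, and C7-O4 drops to a single bond. The four reacting atoms C2, C3, C7 and O4 close a ring of four atoms at the saddle point, with the ethynyl carbon bridging one edge of it.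

What would one say without a computer? The forecaster reasoned that a shift of a carbon group over three atoms is symmetry-disfavoured, so the barrier should be high. It thought that the amino group on C7 would help by supporting positive character there, and that the methyl group might weakly stabilise the detaching carbon. The forecaster judged the ethynyl carbon a willing migrating group, one that could bond partially to two partners at once. It also argued that a strong carbon-carbon bond would be traded for a weaker carbon-oxygen bond, so the step should cost energy and the saddle point should lie toward the product. For the geometry, the forecaster pictured C2 held between both partners with stretched bonds, and it expected the forming bond to be slightly the shorter of the two.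

Now, how high is the climb? For this case the calculation gives an 89.9 kcal/mol barrier in electronic energy at B3LYP-D3/TZVP in the gas phase (above the reactant as the data set optimised it on its own). On the height of the climb: the blind forecast of 58.0 kcal/mol for the barrier in electronic energy at B3LYP-D3/TZVP in the gas phase (above the reactant as the data set optimised it on its own) came out 31.9 kcal/mol too low. For the balance between the two sides the calculation gives a reaction energy of 44.5 kcal/mol in electronic energy at B3LYP-D3/TZVP in the gas phase (between the molecules of the two sides, each as the data set optimised it on its own). For the way back it gives a reverse barrier of 45.5 kcal/mol in electronic energy at B3LYP-D3/TZVP in the gas phase (above the product as the data set optimised it on its own).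

Next, where does C2 sit in the four-membered ring? The calculated saddle point shows 1.46 Å for C2-O4 and 1.91 Å for C3-C2 at the transition state. On the forming bond: the forecast of 2.00 Å for C2-O4 came out 0.54 Å too long. On the breaking bond: the forecast of 2.12 Å for C3-C2 came out 0.21 Å too long.

How far has each bond come? A word on terms: by bond order is meant the Wiberg bond order in the IAO basis, by charge the IAO charge, at B3LYP-D3(BJ)/def2-SVP on the data set's geometries. The calculation gives a C2-O4 bond order of 0.84 at the transition state and a C3-C2 bond order of 0.51. As shares of the change: C2-O4 has made 77% of its change in bond order, and C3-C2 has made 52% of its change in bond order. Comparing these two in the one picture we have, C2-O4 is further along than C3-C2 at the transition state. The other two ring bonds come out with a C3-C7 bond order of 1.22 at the transition state and a C7-O4 bond order of 1.19. On the position of the whole: the saddle point is late.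

Answer: a barrier of 89.9 kcal/mol in electronic energy at B3LYP-D3/TZVP in the gas phase (above the reactant as the data set optimised it on its own); C2-O4 at 1.46 Å and C3-C2 at 1.91 Å at the transition state.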